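`COC(=O)CC[C@:2]1([Cl:3])[N:7]=[N:9]1`

Chlorine, as Cl3, and a chain of two methylene groups ending in a methyl ester group sit on the reacting carbon C2 in `COC(=O)CC[C@:2]1([Cl:3])[N:7]=[N:9]1>>COC(=O)CC[C:2][Cl:3].[N:7]#[N:9]`. The step drawn here, read from left to right, is a loss of dinitrogen from a diazirine to a carbene. The reactant `COC(=O)CC[C:2]1([Cl:3])[N:7]=[N:9]1` carries a three-membered ring at the end of that chain: its members are C2, N7 and N9, and N7-N9 is drawn as a double bond. As drawn, C2 has four single bonds, to N7, to N9, to Cl3 and to a methylene carbon of the chain. Neither N7 nor N9 bears a substituent, and no formal charge is drawn on any atom on either side of the reaction. Two bonds break, C2-N7 and C2-N9, and each of them joins the ring carbon to a ring nitrogen. N7 and N9 make up the product `[N:7]#[N:9]`, where N7-N9 is drawn as a triple bond. In the other product, `COC(=O)CC[C:2][Cl:3]`, C2 has two bonds, one to Cl3 and one to the methylene carbon. One level serves throughout, B3LYP-D3(BJ)/def2-SVP, and the energies are electronic; each barrier stands above the reactant at its lowest located minimum; the geometries are those optimised in the gas phase, and a solvent model enters by single-point energies on them. From a conductor-like polarizable continuum model of acetonitrile to the SMD (solvation model based on density) continuum model of acetonitrile this step's barrier goes from 34.6 kcal/mol to 35.3 kcal/mol: the change of model shifts the barrier by +0.7 kcal/mol. With 105 steps of this class counted, the median shift of the barrier is +0.6 kcal/mol; eight of ten lie between +0.1 kcal/mol and +1.0 kcal/mol; this step, itself counted, lies within that span. As for a further step of this class, its barrier in the conductor-like model of acetonitrile plus 0.6 kcal/mol stands for the one in the SMD model of acetonitrile, plus or minus 0.5 kcal/mol, the farthest that the span runs from its median; what the margin covers is the shift's spread among the counted steps, not a model's error; more than half of the median shift is margin here (0.5 kcal/mol of 0.6 kcal/mol): the direction carries to a further step, the size much less so. With this step's own numbers the rule reads 34.6 kcal/mol plus 0.6 kcal/mol, or 35.2 kcal/mol; the barrier computed in the SMD model of acetonitrile is 35.3 kcal/mol, so that 0.1 kcal/mol lies between the two, inside the margin; had nothing been added, 0.7 kcal/mol would lie between the two.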